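Read the groups off the drawing: `C[C@@H:6]1[CH:7]=[C:9](OC(F)(F)F)[CH2:1][S:4]1(=O)=O>>C/[CH:6]=[CH:7]\[C:9](OC(F)(F)F)=[CH2:1].O=[S:4]=O`.

The step drawn here, read from left to right, is a cheletropic loss of sulfur dioxide from a 3-sulfolene to a diene.

The reactant, `C[C@@H:6]1[CH:7]=[C:9](OC(F)(F)F)[CH2:1][S:4]1(=O)=O`, is a five-membered ring of four carbons and one sulfur. S4 carries two oxygens, each drawn with a double bond, and its two ring bonds go to C1 and C6. C1 is a methylene with two hydrogens. C6 bears one hydrogen and a methyl group, and it is drawn as a stereocentre with a defined configuration. Between these two carbons lie C7 and C9, joined by the carbon-carbon double bond of the ring. C7 bears one hydrogen. C9 bears the trifluoromethoxy group, attached through its oxygen, and it is the ring neighbour of C1. The three fluorines sit on the carbon at the far end of that oxygen.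

Two bonds break: C6-S4 and C1-S4. S4 leaves with both of its oxygens as sulfur dioxide, `O=S=O`, and the ring is opened. C6-C7 rises to a double bond, C9-C1 rises to a double bond, and C7-C9 drops to a single bond. No hydrogen changes its atom, and the sulfur-oxygen bonds and the bonds of the trifluoromethoxy group are drawn the same on both sides.

The new molecule, `[CH2:1]=[C:9](/[CH:7]=[CH:6]\C)OC(F)(F)F`, is an open-chain diene. C1 is now a terminal methylene, and C9 still bears the trifluoromethoxy group. C6 and C7 each bear one hydrogen across their new double bond, which is drawn with the methyl group and C9 cis. The stereocentre at C6 is gone.

B3LYP-D3(BJ)/def2-SVP for energies, geometries and harmonic frequencies alike, an ideal gas at 298.15 K and 1 atm; in this class one molecule passes through the saddle point, and barriers count from the reactant at its lowest located minimum.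

From electronic to Gibbs free energy a barrier adds three changes: zero-point energy, thermal enthalpy, and entropy times minus the temperature.

22.4 kcal/mol in electronic energy, 19.2 kcal/mol in free energy: a correction of -3.2 kcal/mol.

The entropy term alone comes to -1.4 kcal/mol: a single molecule keeps its translation and nearly all its rotation on the way to the saddle point.

Four in five of 488 counted reactions of the class show a correction from -3.3 kcal/mol to -1.8 kcal/mol, median -2.6 kcal/mol; here it lies inside that range.

Taking 2.6 kcal/mol off the electronic barrier of each of these reactions gave the one in free energy to within 0.8 kcal/mol in at least four cases in five: the margin to keep.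

Here: 22.4 kcal/mol less 2.6 kcal/mol leaves 19.8 kcal/mol, against 19.2 kcal/mol computed: 0.6 kcal/mol apart, inside the margin. This step's electronic barrier is better taken from ωB97M-V/def2-TZVP, which on the same geometries gives 37.5 kcal/mol.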